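A: The forecaster could see the two structures and the bonds that change. It could see no number of the calculation.

B: Then start with the drawing. What is the step?

A: As drawn: `[nH]1c2[n:7]cc(cc2cc1)C#Cc1c(F)cccc1F.C[CH2:9][Br:6]>>[CH2:9]([n+:7]1c2c(cc(c1)C#Cc1c(cccc1F)F)cc[nH]2)C.[Br-:6]`

A: In kind, the step is an SN2 attack on an alkyl halide by the ring nitrogen of a pyridine-type ring.

B: Which atoms do the work?

A: N7 is the ring nitrogen of the substrate and C9 is the methylene carbon of the bromoethane. N7-C9 forms and C9-Br6 breaks. On the right the ring nitrogen bears a positive charge and bromide a negative one.

B: What did the forecaster make of that?

A: The forecaster reasoned that two neutral partners would have to separate into a cation and an anion. It thought that nothing around them would stabilise that separation, and that this should make the barrier the main cost.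

B: And the groups on the two partners?

A: The methyl group on C9 should raise the barrier by obstructing attack from the back. The forecaster judged that the fused pyrrole ring should make N7 reasonably nucleophilic. It expected the difluorophenyl alkynyl group to withdraw a little from the far side, and it concluded that these effects should roughly cancel.

B: Did the pyrrole hydrogen enter into it?

A: The forecaster pictured the departing bromide leaning toward that hydrogen for some stabilisation. It expected the hydrogen to bind the bromine in the reactants too, so that only a slight net lowering should remain.

B: What shape did it give the saddle point?

A: The forecaster expected a stretched carbon-bromine bond there, and it expected the new nitrogen-carbon bond to be fairly short.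

B: Now the calculation. What is the barrier?

A: Both geometries and energies were obtained with a neural network potential, OrbMol v2. The scale is gas-phase electronic energy, from the partners' complex, save where noted. The step comes with a 34.6 kcal/mol barrier. The blind guess of 26.0 kcal/mol for the barrier came out 8.6 kcal/mol too low. The path started from a single initial conformer.

B: Then the two bonds. Take the one that breaks.

A: Bond orders (Wiberg) and charges were taken from GFN2-xTB. For the bond to bromine the calculation returns a C9-Br6 length of 1.96 Å at the reactant end. Next comes C9-Br6 at 2.55 Å in the transition state. The forecast of 2.52 Å for C9-Br6 lay 0.03 Å too short. That same bond carries a C9-Br6 bond order of 0.51.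

B: And the new bond?

A: The optimised structures give N7-C9 of length 1.49 Å at the path's end. Then comes an N7-C9 bond order of 0.34 at the transition state, beside N7-C9 measuring 1.99 Å in the transition state. The guess of 1.98 Å for N7-C9 proved 0.01 Å too short. The potential imitates ωB97M-V in def2-TZVPD.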